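The bonds to be made and broken in `CCOC(=O)C1(C)CC[C:7](=[O+:2][O-:6])[CH2:3]C1>>CCOC(=O)[C@]1(C)CC[C:7]([O:2][OH:6])=[CH:3]C1` are H3-O6, which forms, and H3-C3, which breaks. As drawn, from left to right, this step is a 1,4-shift of a hydrogen from the syn alkyl group of a carbonyl oxide to its end oxygen. The reactant is a six-membered carbocycle in which the ring carbon C7 carries the carbonyl oxide unit. C7 is doubly bonded to O2, which bears the formal positive charge and is singly bonded to the end oxygen O6, and O6 bears the formal negative charge. C3 is a ring methylene carbon directly bonded to C7, and H3 is one of its two hydrogens. The ring carbon across from C7 bears a methyl group and an ethyl ester group. In the product, C3-C7 rises to a double bond inside the ring, and C7-O2 drops to a single bond. O6 now bears the former H3, which gives a hydroperoxy group on C7, and C3 bears one hydrogen. The formal charges on O2 and O6 are gone. Gas phase, electronic energies, barriers from the reactant at its lowest located minimum; the geometries come from B3LYP-D3(BJ)/def2-SVP. Between B3LYP-D3(BJ)/def2-SVP and B3LYP-D3(BJ)/def2-TZVP this step's barrier moves by +1.6 kcal/mol: from 16.8 kcal/mol to 18.4 kcal/mol. Computed alike, 63 steps of its class show a median move of +1.4 kcal/mol; the middle eight tenths reach from +0.6 kcal/mol to +1.8 kcal/mol: this step lies inside that span. An estimate for a next step of the class computed alike: its barrier at B3LYP-D3(BJ)/def2-SVP and the class's median on top, 0.8 kcal/mol either way, for the barrier at B3LYP-D3(BJ)/def2-TZVP; eight of ten or more of the counted steps bear that out. By themselves this step's two barriers differ by 1.6 kcal/mol; the sum comes to 18.2 kcal/mol with the median, 0.2 kcal/mol away: within the allowance. The 63 steps counted include this step.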